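Which groups sit on or next to the reacting atoms of `CC(C)C[C:9]1=[CH:8][CH:4]=[CH:1][CH2:2][S:6](=O)(=O)[CH2:7]1>>CC(C)C[C:9](/[CH:8]=[CH:4]\[CH:1]=[CH2:2])=[CH2:7].O=[S:6]=O`? S6 is a sulfonyl sulfur: it bears two oxygen atoms and stands between two methylene carbons, C2 and C7. C7 is bonded to C9, which bears an isobutyl group, and C2 is bonded to C1, which bears one hydrogen.

As drawn, from left to right, this step is a cheletropic loss of sulfur dioxide from a 2,7-dihydrothiepine 1,1-dioxide to a hexa-1,3,5-triene whose middle double bond is cis along the chain.

What does the ring look like as drawn? The reactant is a seven-membered ring of six carbons and S6. Its two double bonds join C8 to C9 and C1 to C4, and a single bond joins C4 to C8.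

Which bonds change? Two bonds break, C2-S6 and C7-S6, and S6 ends in `O=S=O` with both its oxygen atoms. C1-C4 drops to a single bond, and C8-C9 drops to a single bond. C2-C1 rises to a double bond, C4-C8 rises to a double bond, and C9-C7 rises to a double bond.

What is new in the organic product? In `CC(C)C[C:9](/[CH:8]=[CH:4]\[CH:1]=[CH2:2])=[CH2:7]` the ring is open, and C2 and C7 are methylene ends with no bond to sulfur.

In this class one molecule passes through the saddle point; level, geometries and harmonic frequencies: B3LYP-D3(BJ)/def2-SVP, gas phase; both barriers count from the reactant at its lowest located minimum. To the electronic barrier is added the change in zero-point energy, the energy that a molecule's vibrations keep even at absolute zero. This step's barrier goes from 21.0 kcal/mol in electronic energy to 18.4 kcal/mol with zero-point energy: by -2.6 kcal/mol. Over 109 counted steps of the class: a median correction of -2.7 kcal/mol, -3.0 kcal/mol to -2.5 kcal/mol for four in five; this step's correction lies inside that range. The rule to carry over: electronic barrier less 2.7 kcal/mol gives the barrier with zero-point energy, within 0.3 kcal/mol for at least four in five counted steps. 21.0 kcal/mol less 2.7 kcal/mol leaves 18.3 kcal/mol; computed: 18.4 kcal/mol; the gap, 0.1 kcal/mol, lies inside the margin. With the geometries unchanged, a better level, ωB97M-V/def2-TZVP, gives this step an electronic barrier of 38.0 kcal/mol.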